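`Cl/[CH:9]=[CH:4]\[CH:7]=[CH2:2].COC(=O)[C:8](Cl)=[CH2:1]`

Six atoms carry every change in this step, and at the saddle point they form a ring: C1, C2, C7, C4, C9 and C8. That is what a doubter can check from the drawing alone. The diene `Cl/[CH:9]=[CH:4]\[CH:7]=[CH2:2]` meets the alkene `COC(=O)[C:8](Cl)=[CH2:1]`, and the outcome is `COC(=O)[C@:8]1(Cl)[C@H:9](Cl)[CH:4]=[CH:7][CH2:2][CH2:1]1`. Two bonds form: C2-C1 is a new bond, and C9-C8 is a new bond. Inside the diene, C2-C7 drops to a single bond, C4-C9 drops to a single bond, and C7-C4 rises to a double bond. In the alkene, C1-C8 drops to a single bond. C9 bears a chlorine atom; C8 bears a chlorine atom and the ester group. The transition state has the diene s-cis and is the exo one.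

So much for the drawing. How high is the barrier, and how far does that number depend on the level at which it is evaluated? Before any energy can be read, its convention has to be fixed: the level is B3LYP-D3(BJ)/def2-SVP in the gas phase and the energies are given in electronic energy, unless something else is named; a barrier is counted from the separated molecules. The saddle point and the minima on both sides were optimised there, and every other level is a single point on those structures.

What does leaving the geometry's own level do to the barrier? Take one family of levels with its two basis sets to begin with. In electronic energy in the gas phase, the change from B3LYP-D3(BJ)/def2-SVP to M06-2X/6-31G(d)//B3LYP-D3(BJ)/def2-SVP raises the barrier, counted from the separated molecules, by 4.5 kcal/mol. With the other basis set, in electronic energy in the gas phase, the change from B3LYP-D3(BJ)/def2-SVP to M06-2X/6-311+G(d,p)//B3LYP-D3(BJ)/def2-SVP raises the barrier, counted from the separated molecules, by 5.0 kcal/mol.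

And the two remaining levels? In electronic energy in the gas phase, the change from B3LYP-D3(BJ)/def2-SVP to ωB97X-D/6-311+G(d,p)//B3LYP-D3(BJ)/def2-SVP raises the barrier, counted from the separated molecules, by 8.3 kcal/mol. For the fourth, in electronic energy in the gas phase, the change from B3LYP-D3(BJ)/def2-SVP to ωB97M-V/def2-TZVP//B3LYP-D3(BJ)/def2-SVP raises the barrier, counted from the separated molecules, by 8.7 kcal/mol.

A shift is only a difference; which barriers stand at its two ends? The starting value is a barrier of 15.9 kcal/mol in electronic energy above the separated molecules at B3LYP-D3(BJ)/def2-SVP in the gas phase. The single points then yield a barrier of 20.4 kcal/mol in electronic energy above the separated molecules at M06-2X/6-31G(d)//B3LYP-D3(BJ)/def2-SVP in the gas phase. Next comes a barrier of 21.0 kcal/mol in electronic energy above the separated molecules at M06-2X/6-311+G(d,p)//B3LYP-D3(BJ)/def2-SVP in the gas phase. The third single point has a barrier of 24.2 kcal/mol in electronic energy above the separated molecules at ωB97X-D/6-311+G(d,p)//B3LYP-D3(BJ)/def2-SVP in the gas phase. The list of barriers closes with a barrier of 24.7 kcal/mol in electronic energy above the separated molecules at ωB97M-V/def2-TZVP//B3LYP-D3(BJ)/def2-SVP in the gas phase.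

What of the energy of the whole step, from the two molecules to the ring compound? The optimised structures themselves show a -48.9 kcal/mol reaction energy in electronic energy between the separate, relaxed molecules of the two sides at B3LYP-D3(BJ)/def2-SVP in the gas phase. In the same order of levels, the computed values are a -52.7 kcal/mol reaction energy in electronic energy between the separate, relaxed molecules of the two sides at M06-2X/6-31G(d)//B3LYP-D3(BJ)/def2-SVP in the gas phase and a -50.5 kcal/mol reaction energy in electronic energy between the separate, relaxed molecules of the two sides at M06-2X/6-311+G(d,p)//B3LYP-D3(BJ)/def2-SVP in the gas phase. The remaining two are a -49.3 kcal/mol reaction energy in electronic energy between the separate, relaxed molecules of the two sides at ωB97X-D/6-311+G(d,p)//B3LYP-D3(BJ)/def2-SVP in the gas phase and a -48.8 kcal/mol reaction energy in electronic energy between the separate, relaxed molecules of the two sides at ωB97M-V/def2-TZVP//B3LYP-D3(BJ)/def2-SVP in the gas phase.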